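`C1(N(CC2CC2)c2c(cccc2C(/C1=C\[NH:5][CH:3]1[CH2:2][CH2:1][CH2:7][CH2:4][CH2:6]1)=O)C)=O`

The fused core stays the same on both sides of this step: the benzene ring with its methyl group, the neighbouring ring with its carbonyl carbons, the cyclopropylmethyl group on the ring nitrogen, and the carbon-carbon double bond leading out to N5. Here is my molecule: `C1(N(CC2CC2)c2c(cccc2C(/C1=C\[NH:5][CH:3]1[CH2:2][CH2:1][CH2:7][CH2:4][CH2:6]1)=O)C)=O`. No bond forms or breaks: this is a cyclohexane ring leaving its chair. I find the moving part at C3-C2-C1-C7-C4-C6. C3 carries N5, and the remaining ring atoms are plain methylene carbons. The whole enamine side sits on that single ring carbon. Behind both energies and geometries stands OrbMol v2, which is a neural network potential. The drawing leaves me some questions. Where does N5 point from C3 in the chair? What shape does the ring reach at the end? How deep is the pucker at each point? How much energy does the motion cost? I take them in turn. In the chair, N5 on C3 is axial. The path starts from this chair, which need not be the lower one. The two minima are a chair and a twist-boat. The potential aims to copy ωB97M-V in def2-TZVPD. I now check the depth of the ring. The ring's puckering amplitude reads 0.58 Å in the transition state, against 0.57 Å in the chair and 0.79 Å in the twist-boat. The zero is the starting minimum, with gas-phase electronic energy. The energy profile gives a saddle point 11.7 kcal/mol above the start. The path started from a single starting conformer. Counted from the start, the final form is 5.8 kcal/mol higher. That profile also holds a barrier of 5.9 kcal/mol for the way back. This is the first leg of a ring inversion; the way on to the other chair was not computed.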